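At the reactant end of the path, before any bond has started to change, a single molecule stands alone: `CCC(=O)[C@@]1(CC)CC(=O)O1`. With its reacting atoms labelled, the whole step reads `CCC(=O)[C@@:7]1(CC)[CH2:5][C:3](=O)[O:6]1>>CCC(=O)[C:7](CC)=[O:6].O=[C:3]=[CH2:5]`. The step drawn here, read from left to right, is a [2+2] cycloreversion of a beta-lactone to a ketene and a carbonyl compound.

The case is best opened by reading the reactant's connectivity with care. Its ring has four members. C7 is joined to C5 and to O6, and C3 is joined to C5 and to O6, so the ring runs from C7 through C5, C3 and O6 and back to C7. O6 is the ring oxygen, singly bonded to both of its neighbours. C3 is a carbonyl carbon: beyond its two ring bonds it carries a doubly bonded oxygen, which lies outside the ring and has no label. C5 is a methylene carbon, bearing two hydrogens and no other group.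

The substituents of the ring all stand on C7. Beyond its two ring bonds, this carbon bears an ethyl group and a propanoyl group, and the carbonyl carbon of the propanoyl group is attached directly to C7. C7 therefore carries four different groups and is drawn as a stereocentre with a defined configuration.

Two ring bonds break, C5-C7 and O6-C3, and they lie opposite each other in the ring. The remaining two ring bonds stay in place and change in order: C5-C3 rises to a double bond, and C7-O6 rises to a double bond. The reactant thereby comes apart into two molecules. C5 and C3 leave as ketene, `[CH2:5]=[C:3]=O`, in which C5 is the methylene end and C3 keeps its outer oxygen. C7 and O6 stay with the ethyl and propanoyl groups as the diketone `CCC(=O)[C:7](=[O:6])CC`. In this product C7 is itself a carbonyl carbon, directly bonded to the propanoyl carbonyl carbon, and an ethyl group stands at each end of the pair of carbonyl groups. The stereocentre of the reactant is gone from the drawn product. All four changing bonds lie within the ring of the reactant.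

Energies are electronic, at B3LYP-D3(BJ)/def2-SVP in the gas phase, counted from the minimum at the reactant end of the path; how far a bond has come means the share made of its change in Wiberg bond order between the path's two ends. 52.6 kcal/mol is the barrier, +26.1 kcal/mol the reaction energy. The saddle point has C5-C7 at 2.34 Å (bond order 0.31) and O6-C3 at 1.74 Å (bond order 0.47). At the saddle point the two breaking bonds have come 62% of their way on the mean; its class, 143 steps computed alike, has a median of 62%, with eight of ten from 55% to 68%: this step lies inside that span. Of these steps the half with a reaction energy of +25.4 kcal/mol or under has its saddle points at a median of 57%, the other half at 65%: in this class the bonds have come less far at the saddle points of the less uphill steps; this step is of the more uphill half. Its class beside two others computed alike, in the order of their median reaction energies; each gives that median and the median of how far the bonds have come at the saddle points: a 1,3-dipolar cycloaddition of a diazo compound to an alkyne, 233 steps: -44.0 kcal/mol, 27%; a hetero-Diels-Alder reaction of a heterodiene with an alkene, 165 steps: -29.0 kcal/mol, 35%; this step's class, 143 steps: +25.4 kcal/mol, 62%. Eight of ten or more of the steps of this step's class keep within 7 points of its median; allow for as much on a next step of the class; less far the less uphill that next step is.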